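Trace the reaction `CCC[C:6]#[N+:1][S-:8].CCS[CH:5]=[CH2:2]>>CCC[C:6]1=[N:1][S:8][CH2:2][C@@H:5]1SCC` along its path, from the two partners to the ring on the right, and state where its transition state lies and how high its barrier is.

On the left stands a chain of three reacting atoms: C6, N1 and S8. C6 carries a propyl group and is drawn with a triple bond to N1. N1 bears a formal positive charge and has S8 as its only other neighbour. S8 bears a formal negative charge and has no further substituent. The second partner holds a double bond between C5 and C2. C5 carries one hydrogen and the ethylthio group, attached through its sulfur, and C2 is a terminal methylene carbon with two hydrogens.

On the right the formal charges are gone, and the product holds a five-membered ring. Going round that ring one meets C6, N1, S8, C2 and C5. The propyl group stays on C6, and the ethylthio group stays on C5, the ring carbon bonded to C6. Two bonds form: C6-C5 and S8-C2. Each end of the three-atom chain thus finds one carbon of the double bond: C6 takes C5, the carbon with the ethylthio group, and S8 takes C2, the methylene carbon. N1 gains no new bond and stays between C6 and S8. C5-C2 drops to a single bond, and C6-N1 is drawn as a double bond on the right.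

The step drawn here, read from left to right, is a 1,3-dipolar cycloaddition of a nitrile sulfide to an alkene.

For the energies, barriers are counted from the complex of the two partners; unless something else is named they are given in electronic energy, in the gas phase, at B3LYP-D3(BJ)/def2-SVP. For the bonds, the bond orders are of Wiberg's kind, in the IAO basis. The path has a single stage.

The two bonds to watch are C6-C5 and S8-C2, the pair that closes the ring. At 26% of the stretch of the path in which the bonds change the electronic energy at B3LYP-D3(BJ)/def2-SVP in the gas phase is 11.6 kcal/mol above the complex of the two partners, with C6-C5 at 2.37 Å (bond order 0.17), S8-C2 at 2.76 Å (0.18).

Where does the transition state lie? The transition state lies at 38% of the stretch of the path in which the bonds change.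

How far have the bond changes come there? Judged by how far the bond changes have come, the transition state is early.

How high is the barrier? The calculation gives a barrier of 12.9 kcal/mol in electronic energy above the complex of the two partners at B3LYP-D3(BJ)/def2-SVP in the gas phase. Beside it stands a barrier of 16.5 kcal/mol in electronic energy above the complex of the two partners at ωB97M-V/def2-TZVP//B3LYP-D3(BJ)/def2-SVP in the gas phase.

Beyond the saddle point, look again at C6-C5 and S8-C2. At 74% of the stretch of the path in which the bonds change the electronic energy at B3LYP-D3(BJ)/def2-SVP in the gas phase is 4.6 kcal/mol below the complex of the two partners, with C6-C5 at 1.73 Å (bond order 0.83), S8-C2 at 2.40 Å (0.74).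

At 74% of that stretch the path is not yet at its end: the energy there lies 29.9 kcal/mol above the minimum at the product end of the path. For the whole step, the calculation finds a reaction energy in electronic energy between the minima at the two ends of the path at B3LYP-D3(BJ)/def2-SVP in the gas phase that comes to -34.5 kcal/mol. This step's reaction energy is better taken from ωB97M-V/def2-TZVP, which on the same geometries gives -42.1 kcal/mol.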